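The groups on the reacting atoms can be read straight off the drawing: `[CH2:2]=[NH+:9][CH2-:7].[H]/N=[CH:8]\N>>[H]/N=[C:8](\N)[CH2:7][NH:9][CH3:2]`. The steps of one class all share one pattern of changing bonds between the same elements; in this step a carbon-carbon bond forms, a carbon-hydrogen bond forms, a carbon-hydrogen bond breaks and a carbon-nitrogen double bond becomes a single bond; the members are steps that start from two molecules, taken from a public data set and computed anew. For the class it counts which bonds change and which of them share an atom, nothing else in the molecules; no member has more than 10 non-hydrogen atoms.

One molecule, `[CH2:2]=[NH+:9][CH2-:7]`, is a chain of two carbons joined through one nitrogen. N9 carries a hydrogen and the formal positive charge. C2 is a methylene end joined to N9 by a double bond, and C7 is a methylene end with the formal negative charge, joined to N9 by a single bond. Each of these two carbons bears two hydrogens and nothing else beyond N9. The partner, `[H]/N=[CH:8]\N`, has a single carbon, C8, which bears the hydrogen H8, an amino group and a doubly bonded imine nitrogen with its own hydrogen. C7-C8 forms and joins the two molecules. C8-H8 breaks, and C2-H8 forms in the same step. C2-N9 drops to a single bond. At the saddle point C7, C8, H8, C2 and N9 make a ring of five atoms. In the product, `[H]/N=[C:8](\N)[CH2:7][NH:9][CH3:2]`, C8 bears the methylene group C7 in place of H8, N9 is a neutral amine nitrogen, and C2 is a methyl group.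

The geometries come from B3LYP-D3(BJ)/def2-SVP; the barriers, electronic energies in the gas phase, count from the separated molecules. At M06-2X/def2-TZVP this step's barrier is 21.3 kcal/mol, at ωB97M-V/def2-TZVP 20.4 kcal/mol: a move by -0.9 kcal/mol. That move has a median of -1.2 kcal/mol in its class (78 steps computed alike) and runs from -1.8 kcal/mol to -0.5 kcal/mol in eight of ten: this step lies inside that span. In eight of ten or more of these steps the class's median, added to the barrier at M06-2X/def2-TZVP, gave the barrier at ωB97M-V/def2-TZVP to within 0.7 kcal/mol: on a next step of the class computed alike allow for that much. This step's own two misses: 0.9 kcal/mol with nothing added, 0.3 kcal/mol with the median added (20.1 kcal/mol against 20.4 kcal/mol); the second is within the allowance. This step belongs to the 78 steps counted.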